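Does the transition state of this ring closure build its two new bonds at one pace? The reaction as drawn: `O=[C:2]=[C:6](F)F.FC(F)(F)OC[C:9]#[CH:8]>>O=[C:2]1[C:6](F)(F)[C:9](COC(F)(F)F)=[CH:8]1`. The step drawn here, read from left to right, is a [2+2] cycloaddition of a ketene with an alkyne to a cyclobutenone. Partner A is `O=[C:2]=[C:6](F)F`, which bears C2 and C6, and partner B is `[CH:8]#[C:9]COC(F)(F)F`, which bears C8 and C9.

Notes from the drawing. C2 is the carbonyl carbon of partner A, and it is double-bonded to C6, which carries the two fluorines. In partner B, C8 is the terminal alkyne carbon with its hydrogen, and C9 carries the methylene that leads through oxygen to the trifluoromethyl group. Two bonds must form: C6-C9 and C2-C8. The product ring has four carbons. C6-C2 drops to a single bond, and C8-C9 ends up as a double bond. Open questions for the saddle point: how long is each new contact, which one has come further, and what happens to the old multiple bonds? Which frontier orbital pairing has the narrower gap? What does bending each partner cost, how high is the barrier, and where does the step end?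

Geometry goes down right away. The optimised structure has C6-C9 at 2.76 Å and C2-C8 at 1.94 Å at the transition state. For scale, the product has C6-C9 at 1.53 Å at the product end of the path and C2-C8 at 1.50 Å.

Next, how far each bond has travelled. Bond orders are Wiberg bond orders in the IAO basis and charges are IAO charges, at B3LYP-D3(BJ)/def2-SVP. In those terms the saddle point has a C2-C8 bond order of 0.37 at the transition state and a C6-C9 bond order of 0.10. C2-C8 has covered 36% of the way to its product bond order, and C6-C9 has covered 10% of the way to its product bond order. Along the path C6-C9 lags behind C2-C8, and the path runs in two stages through a single transition state, with no minimum between them. On average the two forming bonds stand at 23% of their change in bond order at the transition state, and the saddle point is early. The old multiple bonds show a C6-C2 bond order of 1.45 at the transition state and a C8-C9 bond order of 2.47.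

Now the frontier orbitals of the two partners: the gap from the HOMO of partner A to the LUMO of partner B at B3LYP-D3(BJ)/def2-SVP, 6.6 eV, is larger than the gap from the HOMO of partner B to the LUMO of partner A at B3LYP-D3(BJ)/def2-SVP, 5.2 eV. What happens to the charge on the carbons of the new bond with the shorter contact? The charge runs from 0.34 e on C2 at the reactant end of the path to 0.27 e on C2 at the transition state. Across the contact, it runs from -0.19 e on C8 at the reactant end of the path to -0.16 e on C8 at the transition state.

Energies come next. The level is ωB97M-V/def2-TZVP//B3LYP-D3(BJ)/def2-SVP in the gas phase, the energies are given in electronic energy and a barrier is counted from the complex of the two partners, unless something else is named. What does it cost to bend each partner into shape? In the calculation, the electronic distortion energy of partner A at B3LYP-D3(BJ)/def2-SVP in the gas phase, 14.3 kcal/mol, is larger than that of partner B, 3.4 kcal/mol. Set against that distortion stands an electronic interaction energy of -12.9 kcal/mol between the two distorted partners at the transition state at B3LYP-D3(BJ)/def2-SVP in the gas phase.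

How high is the climb itself? The calculation gives a 14.2 kcal/mol barrier at ωB97M-V/def2-TZVP//B3LYP-D3(BJ)/def2-SVP in the gas phase, in electronic energy, above the complex of the two partners. Where does the step end? Computed, it closes with a reaction energy of -68.6 kcal/mol at ωB97M-V/def2-TZVP//B3LYP-D3(BJ)/def2-SVP in the gas phase, in electronic energy, between the minima at the two ends of the path.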